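`CC(C)[C:5]([O:9][CH2:7][CH:3]=[CH2:6])=[S:1]>>CC(C)[C:5](=[O:9])[S:1][CH2:6][CH:3]=[CH2:7]` and `C[C:5]([O:9][CH2:7][CH:3]=[CH2:6])=[S:1]>>C[C:5](=[O:9])[S:1][CH2:6][CH:3]=[CH2:7]`

The two reactions shown share their class: either one, taken from left to right as drawn, is a [3,3] rearrangement of an O-allylic thiono compound to the S-allylic thiolo compound, drawn as one step.

The single change between the two structures is one group: isopropyl in the isopropyl member, methyl in the methyl member. On the left-hand side of each reaction stands the O-allylic thiono compound, in which O9 links C5 to the allyl chain through C7. On the right-hand side stands the S-allylic thiolo compound, in which S1 links C5 to the allyl chain through C6. The right-hand side has the new bond S1-C6, and O9-C7 is gone. C5-O9 rises to a double bond and S1-C5 drops to a single bond. In the allyl chain, C7-C3 rises to a double bond and C3-C6 drops to a single bond. On both sides the changed group sits on C5, itself an atom whose bonds change, next to S1 and O9.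

A reaction energy is, for both members, the difference between the reactant and the product, each at its lowest located minimum, left-hand side subtracted from right-hand side; which member has the lower, that is the more negative, reaction energy is said only for differences above 1.0 kcal/mol; the four numbers rest on the structures optimised at B3LYP-D3(BJ)/def2-SVP; the four reaction energies are electronic energies, computed for the gas phase. At B3LYP/def2-SVP, -13.3 kcal/mol is computed as the reaction energy of the isopropyl member, -11.3 kcal/mol as that of the methyl member, so that the isopropyl member lies 2.0 kcal/mol lower. The isopropyl member's reaction energy at B3LYP-D3(BJ)/def2-SVP amounts to -12.3 kcal/mol, the methyl member's to -12.1 kcal/mol; the two differ by 0.2 kcal/mol: too close to call. The methyl member's reaction energy less the isopropyl member's equals the energy of an exchange on paper, in which the methyl member's reaction runs forwards and the isopropyl member's backwards. Between B3LYP/def2-SVP and B3LYP-D3(BJ)/def2-SVP the shifts in reaction energy are +1.0 kcal/mol for the isopropyl member, -0.8 kcal/mol for the methyl member; that takes the difference from +2.0 kcal/mol to +0.2 kcal/mol: a change of 1.8 kcal/mol. The count for this class covers 143 pairs built from 121 reactions: a reaction energy shifts by 1.0 kcal/mol in the median, a difference by 1.1 kcal/mol (sizes only); eight in ten differences change by 2.0 kcal/mol at most; for the 73 pairs that can be ranked at B3LYP/def2-SVP, the ranking at B3LYP-D3(BJ)/def2-SVP is the same in 40, reversed in 3 and too close to call in 30; this pair was itself counted. Looking ahead to the next pair of this class, take the difference at B3LYP-D3(BJ)/def2-SVP to be its value at B3LYP/def2-SVP: within 2.0 kcal/mol of that value eight times out of ten; the ranking is kept in 40 of 73 ranked pairs; here the difference is no steadier than a single reaction energy, whose median shift is 1.0 kcal/mol against 1.1 kcal/mol; the counts compare one setting with the other and give no verdict on either level. Carried over unchanged, this pair's difference would be off by 1.8 kcal/mol, within the 2.0 kcal/mol allowed; the ranking that can be given at B3LYP/def2-SVP, with the isopropyl member lower, is too close to call at B3LYP-D3(BJ)/def2-SVP.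

How often such an estimate holds was counted on some computed cases of the class; for further cases it may hold less often.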